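I start with what sits where in `[CH2:8]=[CH:13][CH2:10][O:5][c:2]1[cH:7][cH:1][cH:11][c:9](SC)[cH:3]1`. The ether oxygen O5 stands on ring carbon C2. O5 holds a methylene carbon, C10, and C10 holds C13, which is double-bonded to the end carbon C8. That chain is an allyl group. The methylthio group stands on another ring carbon, one atom away from C2. In paths 3 and 4 that sulfur-bearing carbon is labelled C9.

C2 has two ring neighbours, and each carries a hydrogen. One is C3. It stands between C2 and C9, right beside the methylthio group. The other is C7. Its next neighbour in the ring is C1, and it lies across the ring from the sulfur-bearing carbon.

What has to happen? In all four paths O5-C10 breaks and C8 binds a ring neighbour of C2. That makes two sites. At C7 the new bond is C7-C8, in paths 1 and 2: `CSc1c[c:2]([O:5][CH2:10][CH:13]=[CH2:8])[cH:7][cH:1][cH:11]1>>CSC1=C[C:2](=[O:5])[C@@H:7]([CH2:8][CH:13]=[CH2:10])[CH:1]=[CH:11]1`. At C3 the new bond is C3-C8, in paths 3 and 4: `CS[c:9]1[cH:11]cc[c:2]([O:5][CH2:10][CH:13]=[CH2:8])[cH:3]1>>CS[C:9]1=[CH:11]C=C[C:2](=[O:5])[C@H:3]1[CH2:8][CH:13]=[CH2:10]`. In every path C2-O5 rises to a double bond, C10-C13 rises to a double bond and C13-C8 drops to a single bond. The ring ends up as a cyclohexadienone with the allyl group on the site it reached. Path 1 ends in `[CH2:10]=[CH:13][CH2:8][C@H:7]1[CH:1]=[CH:11]C(SC)=C[C:2]1=[O:5]`. Path 2 ends in `[CH2:10]=[CH:13][CH2:8][C@@H:7]1[CH:1]=[CH:11]C(SC)=C[C:2]1=[O:5]`, with the opposite drawn configuration at C7. These two products are mirror images, and the hand drawn is arbitrary: the ether is achiral, so each path gives both enantiomers. Paths 3 and 4 both end in `C=CC[C@@H]1C(=O)C=CC=C1SC`.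

So each site has two paths with the same bonds. I separate them by shape. Six atoms form the ring at the transition state. Paths 1 and 3 go through a chair. Paths 2 and 4 go through a boat.

The forecaster reasoned that the sulfur lone pair would enrich both sites about equally. It expected that the site at C7 would be easier than the site at C3 beside the methylthio group. The forecaster judged that shape should matter more than site. It thought that a boat would suffer from eclipsed bonds. It expected that both chairs would lie below both boats. It reasoned that within each pair the C7 path would come lower.

Energies are given in electronic energy at ωB97M-V/def2-TZVP//B3LYP-D3(BJ)/def2-SVP in the gas phase, unless something else is named, and a barrier is counted from the reactant at its lowest located minimum. On the barriers: the blind forecast that the barriers would rise in the order path 1, path 3, path 2 and path 4 holds as far as the calculation tells them apart: in rising order of the barrier in electronic energy above the reactant at its lowest located minimum at ωB97M-V/def2-TZVP//B3LYP-D3(BJ)/def2-SVP in the gas phase: path 3, 38.0 kcal/mol, and path 1, 39.0 kcal/mol, about the same; path 4, 42.9 kcal/mol, and path 2, 43.6 kcal/mol, about the same.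

I want the geometry at each saddle point now, and I need a yardstick for how far each bond has come. Bond orders are Wiberg bond orders in the IAO basis and charges are IAO charges, at B3LYP-D3(BJ)/def2-SVP.

I take path 1. Its saddle point shows lengths of 2.22 Å for C7-C8 and 2.09 Å for O5-C10 at the transition state of path 1. At the transition state of path 1, C7-C8 is less advanced than O5-C10.

Now path 2. Here I find lengths of 2.29 Å for C7-C8 and 2.16 Å for O5-C10 at the transition state of path 2. At the transition state of path 2, O5-C10 is further along than C7-C8.

Path 3 is next, with lengths of 2.20 Å for C3-C8 and 2.08 Å for O5-C10 at the transition state of path 3. At the transition state of path 3, C3-C8 is less advanced than O5-C10.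

Path 4 remains, with lengths of 2.27 Å for C3-C8 and 2.14 Å for O5-C10 at the transition state of path 4. O5-C10 is further along than C3-C8 at the transition state of path 4.

Where do these points stand along the way? The transition state is central in all four paths.

I check the oxygen too. For the chairs, O5 carries -0.45 e on O5 at the transition state of path 1 and -0.45 e on O5 at the transition state of path 3. For the boats, it carries -0.46 e on O5 at the transition state of path 2 and -0.46 e on O5 at the transition state of path 4.

Back to the energies, pair by pair. I begin with the two chairs. The barrier in electronic energy above the reactant at its lowest located minimum at ωB97M-V/def2-TZVP//B3LYP-D3(BJ)/def2-SVP in the gas phase of path 1 and that of path 3 lie 0.9 kcal/mol apart, which counts as about the same. Path 3 and path 1 lie too close to name a winner.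

Now I set the boat at C3 beside the chair at C3. The barrier in electronic energy above the reactant at its lowest located minimum at ωB97M-V/def2-TZVP//B3LYP-D3(BJ)/def2-SVP in the gas phase of path 4 lies 4.9 kcal/mol above that of path 3. Then I set the boat at C7 beside that same chair. The barrier in electronic energy above the reactant at its lowest located minimum at ωB97M-V/def2-TZVP//B3LYP-D3(BJ)/def2-SVP in the gas phase of path 2 lies 5.6 kcal/mol above that of path 3.

I also want the barriers from the method behind the geometries. I note a 33.1 kcal/mol barrier in electronic energy above the reactant at its lowest located minimum at B3LYP-D3(BJ)/def2-SVP in the gas phase on path 1. Next comes a 36.5 kcal/mol barrier in electronic energy above the reactant at its lowest located minimum at B3LYP-D3(BJ)/def2-SVP in the gas phase on path 2. Then I have a 32.2 kcal/mol barrier in electronic energy above the reactant at its lowest located minimum at B3LYP-D3(BJ)/def2-SVP in the gas phase on path 3. The fourth figure is a 36.0 kcal/mol barrier in electronic energy above the reactant at its lowest located minimum at B3LYP-D3(BJ)/def2-SVP in the gas phase on path 4.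

What about the products? In rising order of the reaction energy in electronic energy between the separate, relaxed molecules of the two sides at ωB97M-V/def2-TZVP//B3LYP-D3(BJ)/def2-SVP in the gas phase: path 1, 5.4 kcal/mol, and path 2, 5.4 kcal/mol, and path 3, 6.1 kcal/mol, and path 4, 6.1 kcal/mol, about the same.

I return to the bond that breaks in all four paths. In rising order of the length of O5-C10 at the transition state: path 3, 2.08 Å, and path 1, 2.09 Å, about the same; path 4, 2.14 Å, and path 2, 2.16 Å, about the same.

Does that distance go along with the barrier here?

Among the four paths, in every pair that differs in both, the lower barrier in electronic energy above the reactant at its lowest located minimum at ωB97M-V/def2-TZVP//B3LYP-D3(BJ)/def2-SVP in the gas phase goes with the shorter O5-C10 distance at the transition state.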